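Exam question: through which atoms does the rearrangement `CS[C:9]([S:8][CH2:6][CH:5]=[CH2:4])=[CH2:7]>>CS[C:9](=[S:8])[CH2:7][CH2:4][CH:5]=[CH2:6]` run, which bonds change in it, and how high is its barrier?

Answer: the ring of atoms in which the bonds change is C4, C5, C6, S8, C9 and C7, six reacting atoms that close into a ring at the transition state, and that transition state has a boat shape. In the drawn reactant the same atoms form an open chain. C4 is the terminal methylene of an allyl group, C5 is its middle carbon, and C6 is its methylene carbon, which is bonded to the sulfur S8. S8 links this allyl group to C9, and C9 carries a methylthio group and a double bond to the terminal methylene C7. The two ends of the chain, C4 and C7, share no bond in the reactant.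

The product as drawn is a methyl dithioester: C9 carries the same methylthio group, S8 is now a thiocarbonyl sulfur on C9, and C7 is a methylene carbon joined to C4. The allyl unit has thus passed from sulfur to carbon: it hung from S8 through C6 and now hangs from C7 through C4, with its double bond at the opposite end, between C5 and C6.

Setting the two sides against each other gives the bond changes. C7-C4 forms, a new carbon-carbon link. S8-C6 breaks. C9-S8 rises to a double bond, and C6-C5 rises to a double bond. C7-C9 drops to a single bond, and C5-C4 drops to a single bond. That makes one bond formed, one broken and four changed in order, all in the same step. The methylthio group takes no part: no bond there changes.

No structure was relaxed in a solvent: each number there rests on single points at the gas-phase geometries and is set against the gas phase; energies are electronic, at B3LYP-D3(BJ)/def2-SVP, the barrier counted from the minimum at the reactant end of the path; 0.5 kcal/mol or less counts as about the same. The calculation gives the rearrangement a barrier of 18.6 kcal/mol in the gas phase. In the conductor-like model acetonitrile lowers the barrier by 1.0 kcal/mol and toluene lowers it by 0.5 kcal/mol: the second counts as about the same as in the gas phase. In SMD acetonitrile lowers the barrier by 1.4 kcal/mol and toluene lowers it by 0.9 kcal/mol. For each solvent the two continuum models, the conductor-like one and SMD, give barriers within 0.5 kcal/mol of each other. By charge is meant the IAO charge. The labelled atoms are the allyl carbons C4, C5 and C6, the sulfur S8, and the carbons C9 and C7; at them C7-C4 forms, S8-C6 breaks, C9-S8 and C6-C5 each rise to a double bond, and C7-C9 and C5-C4 each drop to a single bond. Signs aside, the labelled atoms bear 0.17 e less charge at the transition state than at the reactant end of the path. In every 100 steps computed alike whose labelled atoms bear over 0.10 e less charge, signs aside, at the transition state, acetonitrile in the conductor-like model lowers the barrier in 31, raises it in 34 and leaves it about the same in 35: this step belongs to the 31 with the lower barrier; in SMD acetonitrile lowers this step's barrier.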